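`[Pd+:6]<-1([CH2:4][CH2:3]c2cc(C(F)(F)F)cc3c2nnn3CC2CC2)<-[n:1]2c(cc(C(C)(C)C)cc2)-c2[n:5]1ccc(C(C)(C)C)c2>>[PdH+:6]<-1<-2(<-[CH:3](c3c4c(cc(C(F)(F)F)c3)n(nn4)CC3CC3)=[CH2:4]1)<-[n:1]1c(cc(cc1)C(C)(C)C)-c1[n:5]2ccc(c1)C(C)(C)C` I start at the trifluoromethyl group on the benzene ring of a benzotriazole. A ring nitrogen of that benzotriazole carries a cyclopropylmethyl group. From the benzene ring I step onto C3, which holds H3. C3-C4 comes next, and C4 sits on Pd6, the end of my walk. In the starting complex Pd6 carries di-tert-butylbipyridine. Its ring nitrogens N1 and N5 both reach Pd6 and close a ring with the metal. I want numbers for every form on this path. The origin of the energies and structures is OrbMol v2, which is a neural network potential. An arrow marks a ligand atom that lends electrons to the metal, and neighbouring carbons with arrows are held side-on as one unit. What happens here is a beta-hydride elimination at cationic palladium. As drawn, Pd6-H3 forms, and C3-H3 breaks; C3 joins Pd6 as part of the bound alkene.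

The drawing leaves me questions. Does H3 touch the metal before the step begins? Though it is not drawn, at the start H3 and C3 are already held by Pd6, an agostic contact. Which atom stands across the metal from which nitrogen? At the start C4 stands across Pd6 from N5, at the end the former H3 from N1, and no rearranged form was computed. What charge sits on the complex? The complex holds one positive charge overall, and no counterion was included.

Now I follow the shape. How far does H3 travel? C3-H3 passes from 1.20 Å in the first minimum to 1.68 Å in the transition structure. Pd6-H3 is 1.54 Å at the saddle and 1.51 Å in the second minimum. What happens to the carbons on the metal? Pd6-C4 is 1.98 Å in the first minimum, 2.08 Å at the saddle point and 2.19 Å in the second minimum. In the first minimum Pd6-C3 is 2.27 Å, at the transition state 2.22 Å. C4-C3 reads 1.41 Å in the transition state, against 1.49 Å in the first minimum and 1.37 Å in the second minimum. What do the bipyridine nitrogens do? Pd6-N1 moves from 2.06 Å through 2.13 Å in the transition structure to 2.18 Å. At the transition state Pd6-N5 reads 2.10 Å; it is 2.13 Å in the first minimum and 2.06 Å in the second minimum. I also read an angle at the metal. The angle C4-Pd6-N1 is 106° in the first minimum, 100° in the transition structure and 99° in the second minimum.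

Now the energies. OrbMol v2 imitates ωB97M-V/def2-TZVPD, and a small network taught at that level on like steps corrected the electronic energies. Zero-point energy is left out of the electronic energies, and a hydrogen moves in this step. Counting starts at the starting form, in gas-phase electronic energy. I get a 4.2 kcal/mol barrier. The barrier belongs to one starting conformer. The end lies 2.5 kcal/mol above the start. In one direction, forward or back, the barrier is near the error of the method.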